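I start with what the forecaster had in hand. It could see the structures, the bonds that change, the level, the medium and what was asked. It could see no number of the calculation. I take the same view of the step as drawn: `C[Si](C)(C)[CH:7]=[N+:9]=[N-:5].COC(=O)[C:6]#[C:2]C(F)(F)F>>COC(=O)[C:6]1=[C:2](C(F)(F)F)[N:5]=[N:9][C@@H:7]1[Si](C)(C)C`.

As drawn, from left to right, this step is a 1,3-dipolar cycloaddition of a diazo compound to an alkyne.

Partner A is `C[Si](C)(C)[CH:7]=[N+:9]=[N-:5]`, which bears N5, C7 and N9, and partner B is `COC(=O)[C:6]#[C:2]C(F)(F)F`, which bears C2 and C6. I read the drawing atom by atom. Partner A is a chain of C7, N9 and N5. C7 carries the trimethylsilyl group and one hydrogen. Partner B has a triple bond between C6 and C2. The ester group stands on C6 and the trifluoromethyl group on C2. Two bonds form: C7-C6 and N5-C2. The product is drawn with a five-membered ring. That ring shows C6-C2 and N9-N5 as double bonds and C7-N9 as a single bond.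

Now the reasoning from the structures alone. The forecaster reasoned that C7 would be the nucleophilic end of the dipole and N5 the electrophilic end. It thought both groups on the alkyne would pull electrons and open it to attack by C7. The forecaster judged that the dipole should be fairly reactive. From that it guessed a figure for the barrier above the complex of the two partners. It expected C7-C6 to be the shorter forming bond at the transition state, and it expected N5-C2 to stay longer. The forecaster reasoned that this difference would come from a nucleophilic diazo carbon meeting an electrophilic alkyne. It expected an early transition state because both forming bonds should still be distant from their final lengths and the alkyne should have only begun to bend.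

Now the calculation. I begin with the geometry. The saddle point shows a single imaginary frequency of 360i cm-1. In the optimised structure I find C7-C6 at 2.29 Å at the transition state. The forecast of 2.22 Å for C7-C6 came out 0.07 Å too short, which counts as a hit. The second forming bond stands at N5-C2 at 2.19 Å. The forecast of 2.65 Å for N5-C2 came out 0.46 Å too long. The forecast that C7-C6 would be the shorter forming bond does not hold: N5-C2 is the shorter one.

I need a yardstick for those lengths. The finished ring supplies it, with C7-C6 at 1.46 Å at the product end of the path and N5-C2 at 1.39 Å.

I turn to the electrons between the atoms. Charges are IAO charges and bond orders are Wiberg bond orders in the IAO basis, at B3LYP-D3(BJ)/def2-SVP. The forming bonds stand at a bond order of 0.29 for C7-C6 at the transition state and a bond order of 0.29 for N5-C2. Inside the partners I find a bond order of 1.38 for C7-N9, a bond order of 2.42 for C6-C2 and a bond order of 2.26 for N9-N5. I want one figure for the progress of the new bonds. The two forming bonds have made 24% of their change in bond order on average. On the look of this saddle point, the blind forecast that the transition state would be early holds: this is an early transition state.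

Now I need energies. Unless something else is named, an energy here is an electronic energy at ωB97M-V/def2-TZVP on geometries from B3LYP-D3(BJ)/def2-SVP in the gas phase, and a barrier is counted from the complex of the two partners.

The orbitals come next. The gap from the HOMO of partner A to the LUMO of partner B at B3LYP-D3(BJ)/def2-SVP, 3.8 eV, is smaller than the gap from the HOMO of partner B to the LUMO of partner A at B3LYP-D3(BJ)/def2-SVP, 7.3 eV. I check the charge of each partner at the saddle point. Partner A has given up 0.22 e of charge at the transition state, and partner B has taken up 0.22 e of charge at the transition state.

Then I ask what it costs to reach that geometry. The electronic distortion energy of partner B at B3LYP-D3(BJ)/def2-SVP in the gas phase, 10.9 kcal/mol, is smaller than that of partner A, 16.4 kcal/mol. Against that cost stands an electronic interaction energy of -25.9 kcal/mol between the two distorted partners at the transition state at B3LYP-D3(BJ)/def2-SVP in the gas phase.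

I look at the whole step. It comes with a reaction energy in electronic energy between the minima at the two ends of the path at ωB97M-V/def2-TZVP//B3LYP-D3(BJ)/def2-SVP in the gas phase that comes to -59.3 kcal/mol.

One question remains: how high is the climb? Last comes a 12.9 kcal/mol barrier in electronic energy above the complex of the two partners at ωB97M-V/def2-TZVP//B3LYP-D3(BJ)/def2-SVP in the gas phase. The blind forecast of 12.0 kcal/mol for the barrier in electronic energy above the complex of the two partners at ωB97M-V/def2-TZVP//B3LYP-D3(BJ)/def2-SVP in the gas phase came out 0.9 kcal/mol too low, which counts as a hit.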